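`COC(=O)[C:4](C#N)=[N+:2]=[N-:8].COC(=O)O[CH:1]=[CH2:9]`

The ring in which the bonds change is made of five reacting atoms at the saddle point, C4, N2, N8, C9 and C1, and the step that closes it is drawn as `COC(=O)[C:4](C#N)=[N+:2]=[N-:8].COC(=O)O[CH:1]=[CH2:9]>>COC(=O)O[C@H:1]1[C@:4](C#N)(C(=O)OC)[N:2]=[N:8][CH2:9]1`. The step drawn here, read from left to right, is a 1,3-dipolar cycloaddition of a diazo compound to an alkene.

Which bonds does the drawing ask for? C4 is the carbon that bears the cyano group and the ester group. C1 is the alkene carbon that bears the carbonate oxygen, and C4-C1 forms between these two atoms. At the other end of the chain, the terminal nitrogen N8 meets the methylene end C9, and N8-C9 forms. So two bonds form. C4-N2 drops to a single bond, and C1-C9 drops to a single bond.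

On which structures do the energies rest? The saddle point and the minima on both sides were optimised at B3LYP-D3(BJ)/def2-SVP, and each other level here is a single point on those geometries. Two numbers are then open at every level: how high is the barrier, and what is the reaction energy?

What is the barrier at the level of the geometries themselves? Unless something else is named, an energy here is an electronic energy at B3LYP-D3(BJ)/def2-SVP in the gas phase, and a barrier is counted from the separated molecules. The calculation finds a barrier above the separated molecules, in electronic energy at B3LYP-D3(BJ)/def2-SVP in the gas phase that comes to 13.9 kcal/mol.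

And what separates the two sides of the step? Here the step carries a -23.1 kcal/mol reaction energy between the separate, relaxed molecules of the two sides, in electronic energy at B3LYP-D3(BJ)/def2-SVP in the gas phase.

What does M06-2X/def2-TZVP give on the same structures? The saddle point now comes with a barrier above the separated molecules, in electronic energy at M06-2X/def2-TZVP//B3LYP-D3(BJ)/def2-SVP in the gas phase that comes to 21.4 kcal/mol. The two sides of the step come with a -24.2 kcal/mol reaction energy between the separate, relaxed molecules of the two sides, in electronic energy at M06-2X/def2-TZVP//B3LYP-D3(BJ)/def2-SVP in the gas phase. With B3LYP-D3(BJ)/def2-SVP as the reference, M06-2X/def2-TZVP//B3LYP-D3(BJ)/def2-SVP gives a barrier, counted from the separated molecules, that is 7.5 kcal/mol higher, in electronic energy in the gas phase.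

What happens when the basis set stays and the functional changes, as with ωB97X-D/def2-TZVP? This single point yields a barrier above the separated molecules, in electronic energy at ωB97X-D/def2-TZVP//B3LYP-D3(BJ)/def2-SVP in the gas phase that comes to 22.5 kcal/mol. For the two sides of the step it yields a -24.4 kcal/mol reaction energy between the separate, relaxed molecules of the two sides, in electronic energy at ωB97X-D/def2-TZVP//B3LYP-D3(BJ)/def2-SVP in the gas phase. With B3LYP-D3(BJ)/def2-SVP as the reference, ωB97X-D/def2-TZVP//B3LYP-D3(BJ)/def2-SVP gives a barrier, counted from the separated molecules, that is 8.6 kcal/mol higher, in electronic energy in the gas phase.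

What remains is the same functional with another basis set, ωB97X-D/6-311+G(d,p). What does that single point say of this saddle point? Its answer is a barrier above the separated molecules, in electronic energy at ωB97X-D/6-311+G(d,p)//B3LYP-D3(BJ)/def2-SVP in the gas phase that comes to 20.0 kcal/mol. The step as a whole carries a -27.8 kcal/mol reaction energy between the separate, relaxed molecules of the two sides, in electronic energy at ωB97X-D/6-311+G(d,p)//B3LYP-D3(BJ)/def2-SVP in the gas phase. With B3LYP-D3(BJ)/def2-SVP as the reference, ωB97X-D/6-311+G(d,p)//B3LYP-D3(BJ)/def2-SVP gives a barrier, counted from the separated molecules, that is 6.1 kcal/mol higher, in electronic energy in the gas phase.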